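As drawn, `FC(F)(F)O[C:2]1=[CH:4][CH2:8]O[CH2:5]1` is a dihydrofuran, a five-membered ring of four carbons and one oxygen, and its one substituent is a trifluoromethoxy group, attached through its own oxygen to C2. The reaction as drawn is `FC(F)(F)O[C:2]1=[CH:4][CH2:8]O[CH2:5]1>>FC(F)(F)O[c:2]1[cH:4][cH:8]o[cH:5]1.[H][H]`. The step drawn here, read from left to right, is a loss of dihydrogen from a five-membered ring (a 1,4-elimination across the ring).

Going round the ring from the substituted carbon, C2 carries the trifluoromethoxy group and is joined by a double bond to C4, which carries one hydrogen. C4 is joined by a single bond to C8, a methylene carbon whose two hydrogens include H8. C8 is bonded to the ring oxygen, that oxygen is bonded to C5, and C5, a second methylene carbon, whose two hydrogens include H5, closes the ring through its single bond to C2. The two carbons that give up hydrogen, C5 and C8, each have the ring oxygen as a direct neighbour. On its other side C5 has C2, the carbon with the trifluoromethoxy group, whereas C8 has C4, the carbon with a hydrogen.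

The H8-C8 bond breaks, and the C5-H5 bond breaks. The new bond H8-H5 forms, and it makes up the second product, dihydrogen, `[H][H]`. Within the ring, C4-C2 drops to a single bond, while C8-C4 rises to a double bond and C2-C5 rises to a double bond. The ring of `FC(F)(F)O[c:2]1[cH:4][cH:8]o[cH:5]1` is a furan, in which C5, C8 and C4 each bear one hydrogen and C2 bears the trifluoromethoxy group.

Both barriers are electronic energies in the gas phase, counted from the reactant at its lowest located minimum, on geometries from B3LYP-D3(BJ)/def2-SVP. This step's barrier is 52.6 kcal/mol at B3LYP-D3(BJ)/def2-SVP and 54.7 kcal/mol at B3LYP-D3(BJ)/def2-TZVP: it moves by +2.1 kcal/mol. Its class, 149 steps computed alike, has a median of +0.9 kcal/mol for that change, with eight of ten from +0.3 kcal/mol to +1.7 kcal/mol: this step lies over the upper end of that span. The barrier at B3LYP-D3(BJ)/def2-SVP with the class's median added came within 0.8 kcal/mol of the barrier at B3LYP-D3(BJ)/def2-TZVP in eight of ten or more of these steps: allow for as much on a next step of the class. For this step the sum is 53.5 kcal/mol and the barrier at B3LYP-D3(BJ)/def2-TZVP 54.7 kcal/mol: 1.2 kcal/mol apart, outside the allowance.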